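Two bonds have to form in `c1ccc([N+:2](=[CH2:8])[O-:5])cc1.COCC[C:7]#[CH:6]>>COCC[C:7]1=[CH:6][O:5][N:2](c2ccccc2)[CH2:8]1`: C8-C7 and O5-C6. No bond is broken outright. C8-N2 drops to a single bond, and C7-C6 is a triple bond on the left and a double bond on the right. The step drawn here, read from left to right, is a 1,3-dipolar cycloaddition of a nitrone to an alkyne.

In `[CH2:8]=[N+:2]([O-:5])c1ccccc1`, C8 is the methylene end of the nitrone, N2 carries the phenyl ring and the positive formal charge, and O5 carries the negative one. In `[CH:6]#[C:7]CCOC`, C6 is the terminal carbon with its hydrogen, and C7 bears the methoxyethyl chain. Joining C8 to C7 and O5 to C6 closes the five-membered ring of `COCC[C:7]1=[CH:6][O:5][N:2](c2ccccc2)[CH2:8]1`, which runs through C7, C6, O5, N2 and C8. At the saddle point, the reacting atoms form a ring of five atoms.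

The saddle point and the minima on both sides were optimised at B3LYP-D3(BJ)/def2-SVP in the gas phase, and each further level is a single point on those structures. How high is the barrier, and how far does its value differ from level to level? What reaction energy does each level assign to the step?

Unless something else is named, an energy here is an electronic energy at B3LYP-D3(BJ)/def2-SVP in the gas phase and a barrier is counted from the separated molecules. For the structures as optimised, the calculation gives a 3.6 kcal/mol barrier in electronic energy above the separated molecules at B3LYP-D3(BJ)/def2-SVP in the gas phase. A change of basis set alone leads to a 3.5 kcal/mol barrier in electronic energy above the separated molecules at B3LYP-D3(BJ)/6-31G(d)//B3LYP-D3(BJ)/def2-SVP in the gas phase. Staying with the basis set of the geometry, a further single point yields a 2.7 kcal/mol barrier in electronic energy above the separated molecules at PBE0-D3(BJ)/def2-SVP//B3LYP-D3(BJ)/def2-SVP in the gas phase. Two single points then share one method and differ in basis set. The first of them gives a 6.5 kcal/mol barrier in electronic energy above the separated molecules at M06-2X/6-31G(d)//B3LYP-D3(BJ)/def2-SVP in the gas phase. The second gives a 9.1 kcal/mol barrier in electronic energy above the separated molecules at M06-2X/6-311+G(d,p)//B3LYP-D3(BJ)/def2-SVP in the gas phase. The remaining single point arrives at an 11.8 kcal/mol barrier in electronic energy above the separated molecules at ωB97X-D/def2-TZVP//B3LYP-D3(BJ)/def2-SVP in the gas phase.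

Now the two sides of the step, with the levels in the same order. The optimised structures carry a reaction energy that comes to -55.2 kcal/mol in electronic energy between the separate, relaxed molecules of the two sides at B3LYP-D3(BJ)/def2-SVP in the gas phase. The change of basis set alone yields a reaction energy that comes to -54.8 kcal/mol in electronic energy between the separate, relaxed molecules of the two sides at B3LYP-D3(BJ)/6-31G(d)//B3LYP-D3(BJ)/def2-SVP in the gas phase. The next single point comes to a reaction energy that comes to -63.0 kcal/mol in electronic energy between the separate, relaxed molecules of the two sides at PBE0-D3(BJ)/def2-SVP//B3LYP-D3(BJ)/def2-SVP in the gas phase. The pair that shares one method gives a reaction energy that comes to -58.2 kcal/mol in electronic energy between the separate, relaxed molecules of the two sides at M06-2X/6-31G(d)//B3LYP-D3(BJ)/def2-SVP in the gas phase and a reaction energy that comes to -51.5 kcal/mol in electronic energy between the separate, relaxed molecules of the two sides at M06-2X/6-311+G(d,p)//B3LYP-D3(BJ)/def2-SVP in the gas phase. The remaining single point gives a reaction energy that comes to -51.5 kcal/mol in electronic energy between the separate, relaxed molecules of the two sides at ωB97X-D/def2-TZVP//B3LYP-D3(BJ)/def2-SVP in the gas phase.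

What separates each barrier from that of the geometry's own level? Taking the single points in the same order, in electronic energy in the gas phase, the change from B3LYP-D3(BJ)/def2-SVP to B3LYP-D3(BJ)/6-31G(d)//B3LYP-D3(BJ)/def2-SVP moves the barrier, counted from the separated molecules, by 0.1 kcal/mol: the two values count as about the same. With the basis set of the geometry kept, in electronic energy in the gas phase, the change from B3LYP-D3(BJ)/def2-SVP to PBE0-D3(BJ)/def2-SVP//B3LYP-D3(BJ)/def2-SVP moves the barrier, counted from the separated molecules, by 0.9 kcal/mol: the two values count as about the same. For the first of the pair, in electronic energy in the gas phase, the change from B3LYP-D3(BJ)/def2-SVP to M06-2X/6-31G(d)//B3LYP-D3(BJ)/def2-SVP raises the barrier, counted from the separated molecules, by 2.9 kcal/mol. For the second of the pair, in electronic energy in the gas phase, the change from B3LYP-D3(BJ)/def2-SVP to M06-2X/6-311+G(d,p)//B3LYP-D3(BJ)/def2-SVP raises the barrier, counted from the separated molecules, by 5.5 kcal/mol. The series closes with the remaining single point: in electronic energy in the gas phase, the change from B3LYP-D3(BJ)/def2-SVP to ωB97X-D/def2-TZVP//B3LYP-D3(BJ)/def2-SVP raises the barrier, counted from the separated molecules, by 8.2 kcal/mol.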